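For `CC[C:3](C)=[C:9]=O.O=[C:8]=[CH:1]C(F)(F)F>>CC[C@:3]1(C)[C:9](=O)[C@@H:1](C(F)(F)F)[C:8]1=O`, what becomes of C3-C8, C9-C1, C3-C9 and C1-C8, and what is each molecule on the two sides of the step? The step drawn here, read from left to right, is a [2+2] cycloaddition of two ketenes to a cyclobutane-1,3-dione. C3-C8 and C9-C1 are the two new bonds, and neither exists on the left. C3-C9 drops to a single bond, and C1-C8 drops to a single bond. On the left stand two ketenes. In `CC[C:3](C)=[C:9]=O`, C9 is the ketene carbon that bears the oxygen, and C3 is its doubly bonded neighbour, which carries a methyl group and an ethyl group. In `O=[C:8]=[CH:1]C(F)(F)F`, C8 is the ketene carbon that bears the oxygen, and C1 is its doubly bonded neighbour, which carries one hydrogen and the trifluoromethyl group. On the right stands one molecule, `CC[C@:3]1(C)[C:9](=O)[C@@H:1](C(F)(F)F)[C:8]1=O`, with a four-membered ring of carbon atoms. That ring runs C3, C9, C1, C8 and back to C3. Each new bond joins the substituted end of one ketene to the oxygen-bearing carbon of the other. C9 and C8 are the carbonyl carbons of the ring, and C1 and C3 lie between them. C3 and C1 are stereocentres, and the drawing gives each a defined configuration. Reaction energies are differences between the separate, relaxed molecules of the two sides; all energies are electronic energies in the gas phase; the geometries come from B3LYP-D3(BJ)/def2-SVP and stay the same at both levels. This step's reaction energy reads -30.6 kcal/mol at B3LYP-D3(BJ)/def2-SVP and -22.4 kcal/mol at B3LYP-D3(BJ)/def2-TZVP: the reaction energy shifts by +8.2 kcal/mol. Within the class, over 52 counted steps, the shift has its median at +6.9 kcal/mol; +6.0 kcal/mol to +8.0 kcal/mol holds eight of ten; among those counted, this step lies over that span. Given a further step of the class, the estimate of the reaction energy at B3LYP-D3(BJ)/def2-TZVP is the value at B3LYP-D3(BJ)/def2-SVP plus 6.9 kcal/mol; 1.1 kcal/mol is the margin, as far as that span reaches from the median; such a margin covers the move from one level to the other and says nothing of the error left at the second. For this step the rule yields -30.6 kcal/mol plus 6.9 kcal/mol, that is -23.7 kcal/mol, against -22.4 kcal/mol at B3LYP-D3(BJ)/def2-TZVP; the difference, 1.3 kcal/mol, is outside the margin. B3LYP-D3(BJ)/def2-TZVP puts this step's reaction energy too high: on the same geometries ωB97M-V/def2-TZVP gives -29.6 kcal/mol.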